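The reactant `C/[C:1](=[N:3]\N)[CH:9]=[C:6]=[NH:2]` is an open chain. C1 carries a methyl group, is double-bonded to N3 and single-bonded to C9. N3 in turn bears an amino group. C9 holds one hydrogen and opens a cumulated unit: it is double-bonded to C6, and C6 is double-bonded to the terminal N2, which has one hydrogen of its own. The chain N3, C1, C9, C6, N2 thus ends in a nitrogen atom on either side.

In the product `C[c:1]1[n:3](N)[nH+:2][c-:6][cH:9]1` these two ends are joined. The bond N3-N2 forms, and it is the only bond that is new as drawn; none breaks. The product is drawn as a ring of five atoms in which N2 keeps its hydrogen and carries a formal positive charge, while C6, which has no hydrogen, carries a formal negative charge. The methyl group stays on C1 and the amino group stays on N3, so both substituents end up outside the ring. At the saddle point the reacting atoms form a ring of five atoms.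

The saddle point and the minima on both sides of it were optimised at B3LYP-D3(BJ)/def2-SVP; every other level enters as a single point on those geometries. Two things remain open. How high is the climb to the saddle point at the level of the optimisation? And how much does that number move when the same structures are evaluated at each of the other levels?

An energy convention is needed here: what follows is electronic energy at B3LYP-D3(BJ)/def2-SVP in the gas phase wherever nothing else is named, with each barrier counted from the minimum at the reactant end of the path. For the ring closure the optimisation level itself yields a barrier in electronic energy above the minimum at the reactant end of the path at B3LYP-D3(BJ)/def2-SVP in the gas phase that comes to 35.5 kcal/mol. The same level without its dispersion term comes next, with a barrier in electronic energy above the minimum at the reactant end of the path at B3LYP/def2-SVP//B3LYP-D3(BJ)/def2-SVP in the gas phase that comes to 36.3 kcal/mol. Then come the two levels with the triple-zeta basis set. One of them returns a barrier in electronic energy above the minimum at the reactant end of the path at M06-2X/def2-TZVP//B3LYP-D3(BJ)/def2-SVP in the gas phase that comes to 42.3 kcal/mol. The other arrives at a barrier in electronic energy above the minimum at the reactant end of the path at ωB97M-V/def2-TZVP//B3LYP-D3(BJ)/def2-SVP in the gas phase that comes to 39.9 kcal/mol.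

The reaction energies are taken in the same order. The closed product lies at a 25.2 kcal/mol reaction energy in electronic energy between the minima at the two ends of the path at B3LYP-D3(BJ)/def2-SVP in the gas phase. Next stands a 26.0 kcal/mol reaction energy in electronic energy between the minima at the two ends of the path at B3LYP/def2-SVP//B3LYP-D3(BJ)/def2-SVP in the gas phase. The third level has a 26.1 kcal/mol reaction energy in electronic energy between the minima at the two ends of the path at M06-2X/def2-TZVP//B3LYP-D3(BJ)/def2-SVP in the gas phase, and the fourth has a 24.1 kcal/mol reaction energy in electronic energy between the minima at the two ends of the path at ωB97M-V/def2-TZVP//B3LYP-D3(BJ)/def2-SVP in the gas phase.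

There remain the shifts of the barrier against the level of the geometries. In electronic energy in the gas phase, the change from B3LYP-D3(BJ)/def2-SVP to B3LYP/def2-SVP//B3LYP-D3(BJ)/def2-SVP moves the barrier, counted from the minimum at the reactant end of the path, by 0.8 kcal/mol, which counts as about the same. In electronic energy in the gas phase, the change from B3LYP-D3(BJ)/def2-SVP to M06-2X/def2-TZVP//B3LYP-D3(BJ)/def2-SVP raises the barrier, counted from the minimum at the reactant end of the path, by 6.8 kcal/mol. In electronic energy in the gas phase, the change from B3LYP-D3(BJ)/def2-SVP to ωB97M-V/def2-TZVP//B3LYP-D3(BJ)/def2-SVP raises the barrier, counted from the minimum at the reactant end of the path, by 4.3 kcal/mol.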